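Before I trust any number, I look at the drawing: `Cl[C:9]([CH:1]=[CH2:3])=[CH2:6].C[CH:2]=[S:8]>>C[C@@H:2]1[CH2:3][CH:1]=[C:9](Cl)[CH2:6][S:8]1`. The chlorine sits on C9, which is joined to the methylene end C6, and the other end of that chain, C3, is a plain methylene carbon too. In the second molecule a methyl group sits directly on C2, and C2 is doubly bonded to the sulfur S8. Partner A is `[CH2:3]=[CH:1][C:9](=[CH2:6])Cl`, which bears C1, C3, C6 and C9, and partner B is `C[CH:2]=[S:8]`, which bears C2 and S8. As drawn, from left to right, this step is a hetero-Diels-Alder reaction of a diene with a thiocarbonyl compound.

Comparing the two sides, I see two bonds form, C3-C2 and C6-S8, and a six-membered ring closes. C3-C1, C9-C6 and C2-S8 each drop to a single bond, and C1-C9 rises to a double bond. That leaves me with practical questions. How long are the new bonds at the transition state? How far has each one come? What does it cost to bend each partner into shape, how high is the barrier, and where does the step end?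

At the transition state the reacting atoms form a ring of six atoms, and its shape is endo, with methyl as the reference group. The optimised structure has 2.27 Å for C3-C2 and 2.56 Å for C6-S8 at the transition state. For comparison, the finished ring has a C3-C2 distance of 1.54 Å at the product end of the path and a C6-S8 distance of 1.85 Å.

Bond orders are Wiberg bond orders in the IAO basis and charges are IAO charges, at B3LYP-D3(BJ)/def2-SVP. How do the two new bonds compare? The bond order of C3-C2 at the transition state, 0.34, and that of C6-S8, 0.31, are about the same, and at the transition state, C3-C2 and C6-S8 are about equally far along. The two forming bonds have made 33% of their change in bond order on average at the transition state. Where does that put this point between the two ends? This is an early transition state, and along the path the bonds change in one stage.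

Now for the cost. Energies are given in electronic energy at ωB97M-V/def2-TZVP//B3LYP-D3(BJ)/def2-SVP in the gas phase and a barrier is counted from the separated molecules, unless something else is named. The electronic distortion energy of partner A at B3LYP-D3(BJ)/def2-SVP in the gas phase, 13.8 kcal/mol, is larger than that of partner B, 6.1 kcal/mol. Once bent, the two partners meet with an electronic interaction energy of -14.5 kcal/mol between the two distorted partners at the transition state at B3LYP-D3(BJ)/def2-SVP in the gas phase. The 13.8 kcal/mol of electronic energy to distort partner A, the 6.1 kcal/mol of electronic energy to distort partner B and the electronic interaction energy of -14.5 kcal/mol between them add up to the barrier of 5.4 kcal/mol in electronic energy above the separated molecules at B3LYP-D3(BJ)/def2-SVP in the gas phase.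

So how high is the climb for my reaction? The calculation reports a barrier that comes to 11.5 kcal/mol in electronic energy above the separated molecules at ωB97M-V/def2-TZVP//B3LYP-D3(BJ)/def2-SVP in the gas phase. The step ends with a reaction energy of -44.3 kcal/mol in electronic energy between the separate, relaxed molecules of the two sides at ωB97M-V/def2-TZVP//B3LYP-D3(BJ)/def2-SVP in the gas phase.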